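`CC(C)/[CH:1]=[S+:7]/[O-:5].COC(=O)CC[C:3]#[CH:9]>>COC(=O)CC[C:3]1=[CH:9][O:5][S:7][C@@H:1]1C(C)C`

`CC(C)/[CH:1]=[S+:7]/[O-:5].COC(=O)OC[C:3]#[CH:9]>>COC(=O)OC[C:3]1=[CH:9][O:5][S:7][C@H:1]1C(C)C`

As drawn, from left to right, either reaction is a 1,3-dipolar cycloaddition of a sulfine (a thiocarbonyl oxide) to an alkyne.

The single change between the two structures sits on the alkyne: the (methoxycarbonyl)methyl member carries a (methoxycarbonyl)methyl group on the methylene next to C3, and the methoxycarbonyloxy member carries a methoxycarbonyloxy group on that same methylene. One atom makes the difference: the ester chain of the (methoxycarbonyl)methyl member has a methylene where the carbonate of the methoxycarbonyloxy member has an oxygen. In both members, then, the changed group stands one atom away from C3, with that methylene between them.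

The sulfine is the same molecule in both reactions. C1 carries an isopropyl group and one hydrogen and is double-bonded to S7, and S7 holds O5, with a formal plus on S7 and a formal minus on O5. At the alkyne, C9 is the end carbon with its hydrogen, and C3 carries the chain.

Two bonds form, C1-C3 and O5-C9. C1-S7 drops to a single bond, and the triple bond C3-C9 drops to a double bond. Each product is an uncharged five-membered ring of C1, C3, C9, O5 and S7, with the isopropyl group on C1 and the intact chain on C3.

The barriers are told in electronic energy, all of them at B3LYP-D3(BJ)/def2-SVP; no structure is optimised anew in the solvent model: the geometries are the gas-phase ones; at 1.0 kcal/mol or less a gap counts as too close to call; either member's barrier starts from the separated molecules.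

In the gas phase the calculation gives 12.2 kcal/mol for the (methoxycarbonyl)methyl member and 9.7 kcal/mol for the methoxycarbonyloxy member: the methoxycarbonyloxy member has the lower one, by 2.5 kcal/mol.

The (methoxycarbonyl)methyl member comes to a barrier of 14.7 kcal/mol in a conductor-like polarizable continuum model of acetonitrile, the methoxycarbonyloxy member to one of 12.9 kcal/mol: the methoxycarbonyloxy member has the lower one, by 1.8 kcal/mol.

Between the gas phase and the conductor-like model of acetonitrile the two barriers move by +2.5 kcal/mol (the (methoxycarbonyl)methyl member) and +3.2 kcal/mol (the methoxycarbonyloxy member); the gap, the methoxycarbonyloxy member's barrier less the (methoxycarbonyl)methyl member's, goes from -2.5 kcal/mol to -1.8 kcal/mol: a move of 0.7 kcal/mol.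

Over 562 counted pairs, made of 457 reactions of this class, a gap moves by 0.4 kcal/mol in the median where a barrier moves by 3.0 kcal/mol (sizes alone), and by 1.0 kcal/mol or less in eight pairs of ten; where the gap is called in the gas phase, in 276 pairs, the order holds in the conductor-like model of acetonitrile in 221, turns in 1 and is too close to call in 54; the count holds this pair too.

With a further pair of the class in view, the gap in the conductor-like model of acetonitrile is usually found within 1.0 kcal/mol of the gap in the gas phase; a single barrier is another matter: its median move, 3.0 kcal/mol, is at least twice the gap's, 0.4 kcal/mol; the 1.0 kcal/mol comes from the spread of the gaps' moves and holds nothing of the error of the continuum model.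

With 0.7 kcal/mol, the move of this pair's gap lies within the 1.0 kcal/mol that eight of ten keep; the methoxycarbonyloxy member has the lower barrier in the gas phase and in the conductor-like model of acetonitrile alike: the order holds.

How often such an estimate holds was counted on some computed cases of the class; for further cases it may hold less often.

A basis as small as def2-SVP describes oxidised sulfur poorly. With the geometries unchanged, a better level, ωB97M-V/def2-TZVP, gives gas-phase barriers of 23.0 kcal/mol for the (methoxycarbonyl)methyl member and 21.1 kcal/mol for the methoxycarbonyloxy member.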